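Frontier orbitals open these notes on the step `FC(F)(F)[C:2]#[N+:3][O-:7].c1csc([CH:8]=[O:6])c1>>FC(F)(F)[C:2]1=[N:3][O:7][C@@H:8](c2cccs2)[O:6]1`. Partner A is `[O-:7][N+:3]#[C:2]C(F)(F)F`, which bears C2, N3 and O7, and partner B is `[O:6]=[CH:8]c1cccs1`, which bears O6 and C8. One convention to fix for all energies: unless the sentence names something else, read every energy as electronic energy at ωB97M-V/def2-TZVP on geometries from B3LYP-D3(BJ)/def2-SVP in the gas phase and every barrier as measured from the separated molecules. Partner A has the HOMO of partner A at -8.3 eV at B3LYP-D3(BJ)/def2-SVP and the LUMO of partner A at -1.0 eV at B3LYP-D3(BJ)/def2-SVP. Partner B has the HOMO of partner B at -7.1 eV at B3LYP-D3(BJ)/def2-SVP and the LUMO of partner B at -2.1 eV at B3LYP-D3(BJ)/def2-SVP. Pairing each HOMO with the LUMO of the other partner, the gap from the HOMO of partner A to the LUMO of partner B at B3LYP-D3(BJ)/def2-SVP, 6.3 eV, and the gap from the HOMO of partner B to the LUMO of partner A at B3LYP-D3(BJ)/def2-SVP, 6.1 eV, are about the same. Which partner actually gives electrons? Park that question until the saddle point.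

The step drawn here, read from left to right, is a 1,3-dipolar cycloaddition of a nitrile oxide to a carbonyl group.

Now the drawing. The trifluoromethyl group sits on C2, which is triple-bonded to N3, and N3 carries O7, with the formal plus on N3 and the formal minus on O7. On the other side, C8 is the aldehyde carbon, double-bonded to O6 and attached to the thiophene ring. Two bonds form: C2-O6 and O7-C8. No bond is drawn as breaking. C2-N3 drops to a double bond and O6-C8 drops to a single bond. C2, N3, O7, C8 and O6 end up in one ring of five atoms.

Open questions for the path. Do the two new bonds arise in one stage, or does an intermediate come between them? Which of them changes first? Where does the saddle point lie between the two ends?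

On the first two, along the path the bonds change in one stage, and along the path C2-O6 changes before O7-C8. At the transition state the reacting atoms form a ring of five atoms, and the optimised structure has 1.85 Å for C2-O6 and 2.40 Å for O7-C8 at the transition state. For comparison with the finished ring, the path ends with C2-O6 measuring 1.35 Å at the product end of the path and O7-C8 measuring 1.45 Å.

How far has each bond come? For this question, by bond order is meant the Wiberg bond order in the IAO basis, by charge the IAO charge, at B3LYP-D3(BJ)/def2-SVP. C2-O6 has covered 36% of the way to its product bond order at the transition state, and O7-C8 has covered 22% of the way to its product bond order. The bonds present in the partners from the start show a C2-N3 bond order of 2.05, an O6-C8 bond order of 1.50 and an O7-N3 bond order of 1.39. As for the position along the path, the two forming bonds have made 29% of their change in bond order on average, and the saddle point is early.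

Back to the parked question, the direction of electron flow: partner B has given up 0.05 e of charge at the transition state, and partner A has taken up 0.05 e of charge at the transition state.

Only now the height of the climb. The calculation arrives at a barrier that comes to 15.4 kcal/mol above the separated molecules, in electronic energy at ωB97M-V/def2-TZVP//B3LYP-D3(BJ)/def2-SVP in the gas phase. What does bending each partner into shape cost, and what comes back from their contact? Here the 24.2 kcal/mol of electronic energy to distort partner A, the 3.7 kcal/mol of electronic energy to distort partner B and the electronic interaction energy of -16.5 kcal/mol between them add up to the barrier of 11.4 kcal/mol in electronic energy above the separated molecules at B3LYP-D3(BJ)/def2-SVP in the gas phase.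

Last question: where does the step end? The two sides are separated by a -37.4 kcal/mol reaction energy between the separate, relaxed molecules of the two sides, in electronic energy at ωB97M-V/def2-TZVP//B3LYP-D3(BJ)/def2-SVP in the gas phase.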